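`O=[C:7]1[O:2][C@H:5]2[CH:11]=[CH:8][C@:10]1(Cl)[C:4](c1cccs1)=[CH:6]2>>O=[C:7]=[O:2].Cl[c:10]1[cH:8][cH:11][cH:5][cH:6][c:4]1-c1cccs1`

`CC(C)(C)[C:4]1=[CH:6][C@@H:5]2[O:2][C:7](=O)[C@@:10]1(Cl)[CH:8]=[CH:11]2>>O=[C:7]=[O:2].CC(C)(C)[c:4]1[c:10](Cl)[cH:8][cH:11][cH:5][cH:6]1`

The two reactions shown share their class: either one, taken from left to right as drawn, is a retro-Diels-Alder loss of carbon dioxide from the bicyclic adduct of a 2-pyrone and an alkyne.

The single change between the two structures is the group on C4: a thiophene ring bound through one of its carbons in the 2-thienyl member, a tert-butyl group in the tert-butyl member. The left-hand side of each reaction is one bicyclic molecule. Its carbocyclic ring runs through C10, C8, C11, C5, C6 and C4, with double bonds at C8-C11 and C4-C6, and a bridge of C7 and O2 links C10 to C5. C10 carries the chlorine, and C7 carries a carbonyl oxygen. The right-hand side is two molecules: carbon dioxide, built from C7, O2 and the carbonyl oxygen, and a benzene ring made of the six ring carbons. In both members, two bonds are gone on the right-hand side, C10-C7 and C5-O2. O2-C7 rises to a double bond. C10-C8, C10-C4, C11-C5 and C5-C6, single on the left-hand side, are bonds of the benzene ring on the right-hand side, as are C8-C11 and C4-C6. On the left-hand side, the changed group sits on C4, an atom of the double bond C4-C6 and next to C10, an end of the broken bond C10-C7. On the right-hand side, it sits on C4 of the benzene ring, next to the chlorine-bearing C10.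

The reaction energies compared are electronic ones, for the gas phase; either member's reaction energy is a difference between the separate, relaxed molecules of the two sides: right-hand side less left-hand side; which member has the lower, that is the more negative, reaction energy is said only for differences above 1.0 kcal/mol; at neither level is a structure relaxed again: reactants and products stand as optimised at B3LYP-D3(BJ)/def2-SVP.

At B3LYP/def2-SVP the 2-thienyl member shows a reaction energy of -57.3 kcal/mol, the tert-butyl member one of -55.5 kcal/mol, so that the 2-thienyl member lies 1.8 kcal/mol lower.

The 2-thienyl member has a reaction energy of -51.2 kcal/mol at B3LYP-D3(BJ)/def2-SVP, the tert-butyl member one of -49.1 kcal/mol, so that the 2-thienyl member lies 2.1 kcal/mol lower.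

The tert-butyl member's reaction energy less the 2-thienyl member's equals the energy of an exchange on paper, in which the tert-butyl member's reaction runs forwards and the 2-thienyl member's backwards.

From B3LYP/def2-SVP to B3LYP-D3(BJ)/def2-SVP, +6.1 kcal/mol is the shift of the 2-thienyl member's reaction energy and +6.4 kcal/mol that of the tert-butyl member's; with its sign, the difference is +1.8 kcal/mol before and +2.1 kcal/mol after the change, 0.3 kcal/mol apart.

In this class, where 326 pairs of 245 reactions are counted, the median sizes are 5.8 kcal/mol for the shift of a reaction energy and 0.2 kcal/mol for the change of a difference; in eight pairs out of ten the change stays at 0.4 kcal/mol or less; for the 248 pairs that can be ranked at B3LYP/def2-SVP, the ranking at B3LYP-D3(BJ)/def2-SVP is the same in 236, reversed in none and too close to call in 12; that count includes this pair.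

Given a further pair from this class, no correction is applied: the difference at B3LYP/def2-SVP is taken over at B3LYP-D3(BJ)/def2-SVP, and eight times out of ten that misses by 0.4 kcal/mol or less; in 236 of the 248 ranked pairs the lower member stays the same; single reaction energies are shifted at least twice as much, 5.8 kcal/mol against 0.2 kcal/mol in the median; what is measured is the change of level, not the error of either level.

In this pair the difference changes by 0.3 kcal/mol, within the rule's 0.4 kcal/mol; at B3LYP/def2-SVP as at B3LYP-D3(BJ)/def2-SVP, the lower reaction energy belongs to the 2-thienyl member.

How often such an estimate holds was counted on some computed cases of the class; for further cases it may hold less often.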